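Start with what hangs on the reacting atoms in the drawing: `C[C:5]1=[CH:9][C:1](=O)[C@@H:2]1Cc1ccccc1>>C/[C:5]([CH:9]=[C:1]=O)=[CH:2]\Cc1ccccc1`. C2 carries a benzyl group and one hydrogen, and it is the one stereocentre of the reactant. C5 carries a methyl group. C9 carries one hydrogen and nothing else beyond its two ring neighbours. C1 is the carbonyl carbon, with its oxygen as the only group outside the ring. The benzyl group is attached through its methylene carbon, which places the phenyl ring one atom away from C2. The ring of the reactant is a carbocycle of four atoms, and it holds a ketone and one carbon-carbon double bond. C2 is joined to both C1 and C5, and C9 stands between C1 and C5, double-bonded to C5. In the reaction C1-C2 breaks and the ring opens. C9-C5 drops to a single bond, C1-C9 rises to a double bond, and C5-C2 rises to a double bond. What comes out is an open-chain ketene: C1 now bears only C9 and the oxygen, and C2, no longer a stereocentre, is an alkene carbon.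

This reaction's class has a card (a summary in numbers, counted over reactions of one class), which rests on 33 reactions of our own computing; each is, as drawn, an electrocyclic ring opening of a cyclobutenone to a vinylketene; without exception they start from a cyclobutenone with one group or two groups at position 4 and a substituted alkyl group at position 2, 3 or 4; of each the card counts the path that forms the new stereogenic double bond in the (E) form. All energies here are electronic, at ωB97M-V/def2-TZVP//B3LYP-D3(BJ)/def2-SVP in the gas phase, and a barrier is measured from the minimum at the reactant end of the path. The barriers on the card centre on a median of 28.2 kcal/mol and, for eight of ten, stay between 26.1 kcal/mol and 30.9 kcal/mol. As an estimate for a member left out, the median of the others has a mean absolute error of 1.8 kcal/mol; for 67% of the members it lies within two kcal/mol. This reaction's own estimate, made without it, is 28.3 kcal/mol. Computed, this reaction's barrier comes to 28.2 kcal/mol. Of the card's barriers eight in ten fill a range, and this one lies inside it. The estimate missed by 0.1 kcal/mol, too high; that is smaller than the card's mean error of 1.8 kcal/mol. At the saddle point, eight of ten of the card's reactions show C1-C2 at 2.08 Å to 2.17 Å; estimate 2.13 Å, calculation 2.11 Å.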